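`CCOC(=O)[C:8]1=[C:9](C(=O)OC)[CH2:4][S:3](=O)(=O)[CH2:6]1`

A: The five-membered ring carries an ethyl ester group on C8 and a methyl ester group on C9, the two carbons of its double bond. C9 is bonded to the methylene carbon C4 and C8 to the methylene carbon C6, and both methylene carbons are bonded to S3, which bears two oxygens.

B: And the step as drawn?

A: Here it is: `CCOC(=O)[C:8]1=[C:9](C(=O)OC)[CH2:4][S:3](=O)(=O)[CH2:6]1>>CCOC(=O)[C:8]([C:9](C(=O)OC)=[CH2:4])=[CH2:6].O=[S:3]=O`.

A: The step drawn here, read from left to right, is a cheletropic loss of sulfur dioxide from a 3-sulfolene to a diene.

B: Which bonds change?

A: C4-S3 and C6-S3 break, C4-C9 and C8-C6 each rise to a double bond, and C9-C8 drops to a single bond.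

B: What would one expect from the structures alone?

A: The forecaster reasoned that the two esters should slightly ease the departure of sulfur, since they would stabilise the developing allylic character. It expected the neighbouring esters in the diene to offset part of that help.

B: And the energy of the whole change?

A: The forecaster reasoned that two carbon-sulfur bonds would be traded for a new carbon-carbon pi bond and the strong sulfur-oxygen bonding of the free small molecule. It expected conjugation of the diene with both esters to help the product side. It still expected the products to lie above the reactant in electronic energy.

B: How high is the climb?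

A: Barriers are counted from the reactant at its lowest located minimum; unless something else is named they are given in electronic energy, in the gas phase, at ωB97M-V/def2-TZVP//B3LYP-D3(BJ)/def2-SVP. The calculation finds a 35.1 kcal/mol barrier in electronic energy above the reactant at its lowest located minimum at ωB97M-V/def2-TZVP//B3LYP-D3(BJ)/def2-SVP in the gas phase. The blind forecast of 35.0 kcal/mol for the barrier in electronic energy above the reactant at its lowest located minimum at ωB97M-V/def2-TZVP//B3LYP-D3(BJ)/def2-SVP in the gas phase came out 0.1 kcal/mol too low, which counts as a hit.

B: What do other levels give for the same saddle point?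

A: On the geometries optimised at B3LYP-D3(BJ)/def2-SVP, the saddle point's and those of the minima on both sides, the barrier in electronic energy above the reactant at its lowest located minimum in the gas phase comes to 21.2 kcal/mol at B3LYP-D3(BJ)/def2-SVP, 24.6 kcal/mol at B3LYP/6-31G(d), 36.1 kcal/mol at ωB97X-D/def2-TZVP and 35.1 kcal/mol at ωB97M-V/def2-TZVP.

B: And set against the level of the geometries?

A: In electronic energy in the gas phase, the change from B3LYP-D3(BJ)/def2-SVP to B3LYP/6-31G(d)//B3LYP-D3(BJ)/def2-SVP raises the barrier, counted from the reactant at its lowest located minimum, by 3.4 kcal/mol. In electronic energy in the gas phase, the change from B3LYP-D3(BJ)/def2-SVP to ωB97X-D/def2-TZVP//B3LYP-D3(BJ)/def2-SVP raises the barrier, counted from the reactant at its lowest located minimum, by 14.9 kcal/mol.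

B: Where does the step lead?

A: The path ends at a reaction energy of 8.9 kcal/mol in electronic energy between the minima at the two ends of the path at ωB97M-V/def2-TZVP//B3LYP-D3(BJ)/def2-SVP in the gas phase. The geometry level gives a reaction energy of -3.7 kcal/mol in electronic energy between the minima at the two ends of the path at B3LYP-D3(BJ)/def2-SVP in the gas phase.

B: And with the two products apart?

A: The calculation has a reaction energy of 14.9 kcal/mol in electronic energy between the separate, relaxed molecules of the two sides at ωB97M-V/def2-TZVP//B3LYP-D3(BJ)/def2-SVP in the gas phase. The blind forecast of 4.0 kcal/mol for the reaction energy in electronic energy between the separate, relaxed molecules of the two sides at ωB97M-V/def2-TZVP//B3LYP-D3(BJ)/def2-SVP in the gas phase came out 10.9 kcal/mol too low.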